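A: The fused ring with its ethyl group and the ligands on cobalt are the same on both sides of the step. Here it is: `[CoH:4]<-1(<-[C-]#[O+])(<-[CH:3](=[CH2:2]1)Cn1c(=O)n2cnc(CC)c2cn1)(<-[P:5](c1ccccc1)(c1ccccc1)c1ccccc1)<-[C-:1]#[O+]>>[Co:4]([CH2:2][CH2:3]Cn1c(n2cnc(CC)c2cn1)=O)(<-[C-:1]#[O+])(<-[P:5](c1ccccc1)(c1ccccc1)c1ccccc1)<-[C-]#[O+]`

B: Arrows in the drawing mark atoms through which ligands lend electrons to the metal, and neighbouring carbons with arrows are held side-on as one unit. C2 is the terminal carbon of the alkene, and C3 carries the methylene link to the fused ring.

A: What sits on the metal?

B: In the starting complex Co4 holds triphenylphosphine and two carbon monoxide ligands. The alkene starts lined up with the bond from Co4 to H4. On Co4, P5 starts opposite H4, and at the end it still stands opposite H4.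

A: And the change itself?

B: The step is a hydride shift from cobalt to the inner carbon of a bound alkene. C3-H4 forms while Co4-H4 and Co4-C3 turn into an agostic contact. At the end H4 and C3 are held by Co4 in an agostic contact, which the drawing does not show. After the step, C2 sits on cobalt as the end of an alkyl chain.

A: And the method?

B: The neural network potential OrbMol v2 produced energies and structures; OrbMol v2 was fitted to ωB97M-V/def2-TZVPD, and a small network trained at that level on like steps corrected both geometries and energies. The complex was treated as a singlet at all three points.

A: The forecaster saw the drawing, the kind of step, the method and a note on the starting form, but no number. The forecaster read the start as a saturated cobalt hydride and judged that insertion left C2 on the metal as a primary alkyl, on an electron-short centre. It reasoned that the carbonyl ligands kept the hydride mobile, that the starting geometry demanded little reorganisation, and that hydrogen migration on cobalt was usually easy. It weighed against this the cost of bending the hydride away from its place, plus a small penalty from the bulky phosphine and the substituted carbon C3. It therefore expected a low barrier. It set the new carbon-hydrogen and cobalt-carbon bonds against the lost cobalt-hydrogen bond, the alkene pi bond and the saturation of the metal. It reasoned that the product could recover by folding the pendant ring carbonyl or nitrogen toward the open site, and it committed to a mildly downhill step. It pictured an early to middling saddle point, a hydride bridge with the new bond still long and the metal-hydrogen bond stretched only slightly.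

B: What did the calculation find?

A: Counting starts at the starting minimum, in gas-phase electronic energy. The path passes through a saddle point 2.4 kcal/mol above the start. A single starting conformer lies behind the barrier. The step ends 2.6 kcal/mol below its start.

B: And the verdict on those energies?

A: The guess for the barrier, 9.0 kcal/mol, ended up 6.6 kcal/mol too high. On the end minus the start the forecaster said -4.0 kcal/mol, which is 1.4 kcal/mol too low.

B: What do the bonds at the moving hydrogen do?

A: C3-H4 is 1.64 Å at the transition state and 1.20 Å after the step. The guess for C3-H4 in the transition state, 1.70 Å, turned out 0.06 Å too long. Co4-H4 is 1.47 Å before the step, 1.49 Å at the transition state and 1.66 Å after the step. The guess for Co4-H4 at the saddle, 1.53 Å, proved 0.04 Å too long.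

B: And the remaining bonds around cobalt and the alkene?

A: Co4-C3 goes from 2.22 Å before the step to 2.13 Å in the transition state and to 2.16 Å after the step. At the transition state Co4-C2 is 2.07 Å, after the step 1.96 Å. C3-C2 goes from 1.36 Å through 1.40 Å at the saddle to 1.48 Å. Before the step Co4-P5 is 2.20 Å, at the saddle point 2.17 Å, after the step 2.13 Å. Co4-C1 runs from 1.76 Å before the step to 1.79 Å at the transition state and to 1.82 Å after the step.

B: What else belongs to the picture?

A: Only this step of the cycle was calculated. Forms with the ligands rearranged were not computed. No other reactive group of the molecule was examined.

B: How firm are the energies?

A: Electronic energies hold no zero-point energy, while a hydrogen moves in this step. One barrier of the step, forward or back, is near the error of the method. The drawing fixed which carbon ends on cobalt, and the calculation did not choose it.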